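`C[C:3](C)=[C:6]=O.CC[C:9](C)=[C:8]=O`

A: How high is the barrier when these two ketenes join, and how much does that number depend on the kind of calculation?

B: Two methyl groups sit on C3, and an ethyl group and a methyl group sit on C9, in the reaction as drawn: `C[C:3](C)=[C:6]=O.CC[C:9](C)=[C:8]=O>>CC[C@@:9]1(C)[C:6](=O)[C:3](C)(C)[C:8]1=O`. The step drawn here, read from left to right, is a [2+2] cycloaddition of two ketenes to a cyclobutane-1,3-dione. Neither C3 nor C9 carries a hydrogen. C6 and C8 are the oxygen-bearing carbons of their ketenes: C6 has a double bond to C3 and a double bond to its oxygen, and C8 has a double bond to C9 and a double bond to its oxygen. Neither C6 nor C8 has any other substituent. Each molecule is a chain of carbon, carbon and oxygen joined by two double bonds, with two alkyl groups on the carbon at the other end of the chain from the oxygen. The two molecules differ by one group: where C3 has its second methyl group, C9 has an ethyl group.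

Two bonds form, and each joins the alkyl-bearing carbon of one ketene to the oxygen-bearing carbon of the other. C3-C8 forms, and C6-C9 forms. C3-C6 drops to a single bond, and C9-C8 drops to a single bond. Both carbon-oxygen double bonds remain as drawn.

The product contains a new four-membered ring of carbon atoms. C3 now bears its two methyl groups and ring bonds to C6 and C8; C9 bears its ethyl and methyl groups and ring bonds to C6 and C8; C6 and C8 are carbonyl carbons, each lying between C3 and C9.

Both barriers are electronic energies in the gas phase, counted from the separated molecules, on geometries from B3LYP-D3(BJ)/def2-SVP. Between B3LYP/def2-SVP and B3LYP-D3(BJ)/def2-SVP this step's barrier moves by -8.4 kcal/mol: from 23.1 kcal/mol to 14.7 kcal/mol. Among the 99 steps of its class computed alike the median move is -6.1 kcal/mol; between -8.0 kcal/mol and -4.8 kcal/mol lie eight of ten: this step lies under the lower end of that span. The barrier at B3LYP/def2-SVP with the class's median added came within 1.9 kcal/mol of the barrier at B3LYP-D3(BJ)/def2-SVP in eight of ten or more of these steps: allow for as much on a next step of the class. For this step the sum did not come within the allowance: 17.0 kcal/mol, 2.3 kcal/mol from its barrier at B3LYP-D3(BJ)/def2-SVP; taken as it is, the barrier at B3LYP/def2-SVP misses that at B3LYP-D3(BJ)/def2-SVP by 8.4 kcal/mol; this step is itself among the 99 steps counted.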